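`C1C(C)CCN(C(=O)c2cc3c(cc(cc3)[O:3][CH:2]3[CH2:4][CH2:7][N:1]([CH2:6][CH2:8]3)[CH2:5]C(C)C)cc2)C1`

The part that moves is the ring C6-C8-C2-C4-C7-N1, closed by the bond between N1 and C6, in this compound:

`C1C(C)CCN(C(=O)c2cc3c(cc(cc3)[O:3][CH:2]3[CH2:4][CH2:7][N:1]([CH2:6][CH2:8]3)[CH2:5]C(C)C)cc2)C1`

No bond forms or breaks: this is a piperidine ring moving out of its chair. Within the ring, C2 faces N1 across the ring; C4 and C8 flank C2, while C6 and C7 flank N1. O3 links C2 to a naphthalene, whose other ring carries a carbonyl group bound to the nitrogen of another piperidine, and that piperidine bears a methyl group opposite its nitrogen. On N1 sits an isobutyl group, attached through C5. The naphthalene, the amide and the isobutyl branch all lie outside the moving ring and are carried along with it. Only O3 and C5 are attached directly to ring atoms. In the chair, O3 on C2 is axial and C5 on N1 is equatorial. Both geometries and energies stem from OrbMol v2, which is a neural network potential.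

The forecaster began from the familiar cost of taking a saturated ring with a single nitrogen out of its chair, with near-eclipsing along several ring bonds at a half-chair-like saddle and a twist-boat settling part of the way up. It reasoned that N1, with a lone pair in place of a further substituent and with shorter carbon-nitrogen bonds, carried a lower torsional cost, which ought to trim the barrier slightly. It judged that the branched group through C5 began equatorial and stayed roughly pseudo-equatorial while N1 relaxed, adding little strain. It gave O3 greater weight, noting that the axial oxygen already met repulsion from the axial hydrogens on C6 and C7 in the starting chair. The twist-boat, it argued, moved O3 outward and relieved this, lowering both saddle and end point relative to a slightly raised start, though only a little, oxygen being small. It treated the naphthalene amide as remote, swinging with O3 and perhaps gaining slight contact without changing the outcome. It committed to a barrier just under the familiar figure and an end point a little beneath the usual twist-boat value.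

The potential was built to copy ωB97M-V/def2-TZVPD. A chair stands at the start and a twist-boat at the end. The ring's puckering amplitude goes from 0.57 Å in the chair to 0.59 Å at the top and to 0.79 Å in the twist-boat. At the top the angle sum at N1 comes to 331°; it is about 335° in the chair and about 335° in the twist-boat. Numbers mean gas-phase electronic energy, measured from the starting minimum, unless noted. The path out of the chair crosses a 10.5 kcal/mol barrier in electronic energy. The path began from one starting conformer. On the barrier in electronic energy the forecaster offered 9.6 kcal/mol, which is 0.9 kcal/mol too low. The same crossing carries a free energy barrier of 10.6 kcal/mol at 298 K (Grimme's treatment of low modes). The step ends 5.6 kcal/mol above its start in electronic energy. The guess for end minus start in electronic energy, 4.6 kcal/mol, lay 1.0 kcal/mol too low. The free energy of the step at 298 K comes to 5.2 kcal/mol. That leaves 4.9 kcal/mol in electronic energy for the reverse step. Whether this chair is the lower of the two was not computed. The other chair lies beyond this step and was not computed.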